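`C[C@:2]1(C2OCCO2)[CH2:6][O:1][C:5]1=O`

Which bonds among C2, C5, C6 and O1 have to be made and broken in `C[C@:2]1(C2OCCO2)[CH2:6][O:1][C:5]1=O>>C[C:2](C1OCCO1)=[C:5]=O.[CH2:6]=[O:1]`? The step drawn here, read from left to right, is a [2+2] cycloreversion of a beta-lactone to a ketene and a carbonyl compound.

What is the molecule on the left? It is a lactone whose four-membered ring runs from C2 to C6, on to O1, on to C5 and back to C2. C5 is the carbonyl carbon, with a doubly bonded oxygen outside the ring. O1 is the ring oxygen of the ester link, and C6 is a methylene carbon between C2 and O1.

What stands on C2? Beside its two ring bonds, C2 carries a methyl group and a dioxolane ring, a five-membered ring with two oxygens, attached through the carbon between those oxygens. C2 is a stereocentre as drawn.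

What are the two molecules on the right? One is the ketene `C[C:2](=[C:5]=O)C1OCCO1`, which holds C2 and C5. The other is formaldehyde, `[CH2:6]=[O:1]`, which holds C6 and O1.

Which bonds are gone, and which are new? C2-C6 breaks and O1-C5 breaks. C2-C5 rises to a double bond, and C6-O1 rises to a double bond. The stereocentre at C2 is gone on the product side.

Only the level of the energy changes: the geometries are those of B3LYP-D3(BJ)/def2-SVP; electronic energies in the gas phase are used throughout; by reaction energy is meant the difference between the separate, relaxed molecules of the two sides. This step's reaction energy is 39.1 kcal/mol at M06-2X/def2-TZVP and 40.5 kcal/mol at ωB97M-V/def2-TZVP; the shift is +1.4 kcal/mol. For this class (167 counted steps), the median shift is +1.6 kcal/mol and eight of ten fall between +1.0 kcal/mol and +2.1 kcal/mol; among those counted, this step lies inside that span. For a further step in this class, the class's rule gives its reaction energy at ωB97M-V/def2-TZVP as the one at M06-2X/def2-TZVP plus 1.6 kcal/mol, give or take 0.6 kcal/mol, as far as that span reaches from the median; such a margin covers the move from one level to the other and says nothing of the error left at the second. On this step: 39.1 kcal/mol plus 1.6 kcal/mol gives 40.7 kcal/mol, against 40.5 kcal/mol at ωB97M-V/def2-TZVP; 0.2 kcal/mol apart, inside the margin.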